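In `CC(C)[C@@H:2]1[C:7](=O)[CH:9]=[C:4]1Cl>>CC(C)/[CH:2]=[C:4](\Cl)[CH:9]=[C:7]=O` the bond that has to be broken is C7-C2, and the bonds that have to be remade are C7-C9, C4-C2 and C9-C4. As drawn, from left to right, this step is an electrocyclic ring opening of a cyclobutenone to a vinylketene.

The reactant `CC(C)[C@@H:2]1[C:7](=O)[CH:9]=[C:4]1Cl` is a four-membered ring of four carbons, C2, C7, C9 and C4, with no other atom in the ring. C7 is the ketone carbon and carries the oxygen. C9 bears one hydrogen and is tied to C4 by the ring's double bond. C4 carries the chlorine. C2 is the one saturated ring carbon: it bears one hydrogen and the isopropyl group, and it is the stereocentre of the molecule. The ring bond at issue, C7-C2, joins the ketone carbon to the carbon with the isopropyl group, and it stands across the ring from the C9-C4 double bond. None of the bonds inside the isopropyl group changes, and the same goes for the carbon-chlorine bond and the carbon-oxygen double bond.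

In the product `CC(C)/[CH:2]=[C:4](\Cl)[CH:9]=[C:7]=O` the ring is gone and the four carbons form an open chain running C2, C4, C9, C7. C7-C2 breaks, C4-C2 rises to a double bond, C9-C4 drops to a single bond, and C7-C9 rises to a double bond. C7 now bears a double bond to C9 and a double bond to its oxygen, the ketene end of the chain. C2 bears the isopropyl group and one hydrogen on the new double bond, and the stereocentre is gone. C4 keeps the chlorine, and as drawn the chlorine and the isopropyl group stand on the same side of that double bond. C9 keeps its hydrogen.

The geometries come from B3LYP-D3(BJ)/def2-SVP; the barriers, electronic energies in the gas phase, count from the minimum at the reactant end of the path. This step's barrier is 23.3 kcal/mol at B3LYP/def2-SVP and 23.3 kcal/mol at B3LYP-D3(BJ)/def2-SVP: it moves by 0.0 kcal/mol. Of its class 91 steps are computed alike: for them that move has a median of -0.6 kcal/mol, and eight of ten lie between -1.0 kcal/mol and -0.3 kcal/mol: this step lies over the upper end of that span. In eight of ten or more of these steps the class's median, added to the barrier at B3LYP/def2-SVP, gave the barrier at B3LYP-D3(BJ)/def2-SVP to within 0.4 kcal/mol: on a next step of the class computed alike allow for that much. For this step the sum did not come within the allowance: 22.7 kcal/mol, 0.6 kcal/mol from its barrier at B3LYP-D3(BJ)/def2-SVP.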